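The question is how far the barrier of the step `[H]/[N:3]=[CH:9]/[O:5][CH:8](C)O>>C[CH:8](O)[NH:3][CH:9]=[O:5]` differs from one level of theory to another, with the geometries held as found.

The bond C8-N3 forms and the bond C8-O5 breaks. In the same step C9-O5 rises to a double bond and C9-N3 drops to a single bond. In the reactant as drawn, N3 carries one hydrogen and is double-bonded to C9, C9 is joined to O5, and O5 is joined to C8, which bears a methyl group and a hydroxyl group. In the product, C8 keeps both groups and is joined to N3, which now carries its hydrogen between C8 and C9, and C9 keeps its own hydrogen beside the double bond to O5. The carbon C8 has thus moved from O5 to N3. At the saddle point the reacting atoms C8, N3, C9 and O5 form a ring of four atoms.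

The saddle point and the minima on both sides were optimised at B3LYP-D3(BJ)/def2-SVP in the gas phase. Every other level is a single point on those geometries. What does each of these levels do to the barrier? How high is the barrier at each level? And what is the reaction energy at each? One convention comes ahead of the numbers: what follows is electronic energy at B3LYP-D3(BJ)/def2-SVP in the gas phase wherever nothing else is named, with each barrier counted from the minimum at the reactant end of the path.

Start with B3LYP/def2-SVP, which keeps the basis set of the geometry's own level. For this saddle point, set against B3LYP-D3(BJ)/def2-SVP, B3LYP/def2-SVP//B3LYP-D3(BJ)/def2-SVP moves the barrier, counted from the minimum at the reactant end of the path, by 0.7 kcal/mol, which counts as about the same, both in electronic energy in the gas phase. Then comes M06-2X/def2-TZVP, which changes both functional and basis set. For the same saddle point, set against B3LYP-D3(BJ)/def2-SVP, M06-2X/def2-TZVP//B3LYP-D3(BJ)/def2-SVP raises the barrier, counted from the minimum at the reactant end of the path, by 7.4 kcal/mol, both in electronic energy in the gas phase. Then comes ωB97M-V/def2-TZVP, which keeps that basis set under another functional. Here, set against B3LYP-D3(BJ)/def2-SVP, ωB97M-V/def2-TZVP//B3LYP-D3(BJ)/def2-SVP raises the barrier, counted from the minimum at the reactant end of the path, by 3.8 kcal/mol, both in electronic energy in the gas phase.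

Now the barriers themselves, in the same order, with the geometry's own level at the head. The step from `[H]/N=C/OC(C)O` faces a barrier in electronic energy above the minimum at the reactant end of the path at B3LYP-D3(BJ)/def2-SVP in the gas phase that comes to 41.8 kcal/mol. The same saddle point carries a barrier in electronic energy above the minimum at the reactant end of the path at B3LYP/def2-SVP//B3LYP-D3(BJ)/def2-SVP in the gas phase that comes to 42.6 kcal/mol. The ring of four atoms then stands at a barrier in electronic energy above the minimum at the reactant end of the path at M06-2X/def2-TZVP//B3LYP-D3(BJ)/def2-SVP in the gas phase that comes to 49.2 kcal/mol. The remaining single point assigns the step a barrier in electronic energy above the minimum at the reactant end of the path at ωB97M-V/def2-TZVP//B3LYP-D3(BJ)/def2-SVP in the gas phase that comes to 45.6 kcal/mol.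

The reaction energies link `[H]/N=C/OC(C)O` with `CC(O)NC=O`, and they come in the same order. The step has a reaction energy of -17.1 kcal/mol in electronic energy between the minima at the two ends of the path at B3LYP-D3(BJ)/def2-SVP in the gas phase. The same two minima yield a reaction energy of -16.5 kcal/mol in electronic energy between the minima at the two ends of the path at B3LYP/def2-SVP//B3LYP-D3(BJ)/def2-SVP in the gas phase. For this pair there is also a reaction energy of -13.8 kcal/mol in electronic energy between the minima at the two ends of the path at M06-2X/def2-TZVP//B3LYP-D3(BJ)/def2-SVP in the gas phase. The remaining single point gives the step a reaction energy of -14.6 kcal/mol in electronic energy between the minima at the two ends of the path at ωB97M-V/def2-TZVP//B3LYP-D3(BJ)/def2-SVP in the gas phase.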